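`CC[N+:2](=[CH2:7])[O-:3].NC(=O)[CH:6]=[CH2:9]>>CC[N:2]1[CH2:7][C@@H:6](C(N)=O)[CH2:9][O:3]1`

`COC(=O)C[N+:2](=[CH2:7])[O-:3].NC(=O)[CH:6]=[CH2:9]>>COC(=O)C[N:2]1[CH2:7][C@@H:6](C(N)=O)[CH2:9][O:3]1`

As drawn, from left to right, either reaction is a 1,3-dipolar cycloaddition of a nitrone to an alkene.

The single change between the two structures lies on N2: the ethyl member carries an ethyl group there, and the (methoxycarbonyl)methyl member carries a methylene carbon bonded to a methyl ester group. Every other atom is common to both reactions. Each nitrone has C7 as a methylene end, doubly bonded to the positively charged N2, and O3 as a negatively charged oxygen singly bonded to N2. The partner in both members is acrylamide, whose alkene joins C6, the carbon that bears the carbamoyl group, to C9, a terminal methylene. Two bonds form in each reaction: C7-C6 and O3-C9. As drawn, no bond breaks; C7-N2 drops to a single bond, and C6-C9 drops to a single bond. The varied group stands on N2, which forms no new bond and stays joined to C7 and O3; the group is thus next to both nitrone atoms that take up a new bond. Each product is a neutral isoxazolidine, a saturated ring of five atoms running N2, C7, C6, C9, O3, with the carbamoyl group on C6 and the varied group on N2; C6 is a stereocentre.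

One set of geometries, from B3LYP-D3(BJ)/def2-SVP, serves both kinds of energy, and the harmonic frequencies come from there too; two barriers that lie 1.0 kcal/mol or less apart count as too close to call; the level and the medium stay the same throughout: B3LYP-D3(BJ)/def2-SVP, in the gas phase; the zero of both barriers is the separated molecules; the free energies are for 298.15 K, each molecule taken as an ideal gas at 1 atm; two freely moving molecules have become one body at the saddle point, which trades translation and rotation for vibration, and the free energy counts this trade where the electronic energy does not. The members are compared by their exo transition states, and the endo ones are left out.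

The ethyl member comes to a barrier of 5.7 kcal/mol in electronic energy, the (methoxycarbonyl)methyl member to one of 3.2 kcal/mol; the gap is 2.5 kcal/mol, and the lower barrier is the (methoxycarbonyl)methyl member's.

In free energy, the ethyl member has a barrier of 19.7 kcal/mol and the (methoxycarbonyl)methyl member one of 18.3 kcal/mol; the (methoxycarbonyl)methyl member's is the lower by 1.4 kcal/mol.

The ethyl member's barrier moves by +14.0 kcal/mol from electronic energy to free energy, the (methoxycarbonyl)methyl member's by +15.1 kcal/mol; the gap, the (methoxycarbonyl)methyl member's barrier less the ethyl member's, goes from -2.5 kcal/mol to -1.4 kcal/mol: a move of 1.1 kcal/mol.

Taking the counted pairs of the class together, 211 pairs of 286 reactions, a gap moves by 0.5 kcal/mol in the median where a barrier moves by 14.6 kcal/mol (sizes alone), and by 0.8 kcal/mol or less in eight pairs of ten; among the 136 pairs with a called gap in electronic energy the order is the same in free energy for 116, the other way round for none and too close to call for 20; the count takes in this pair too.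

When a further pair of the class is taken up, the gap in electronic energy carries over to free energy as it is, within 0.8 kcal/mol in eight cases of ten; a single barrier is another matter: its median move, 14.6 kcal/mol, is at least twice the gap's, 0.5 kcal/mol; how true the harmonic treatment is lies outside these numbers.

For this pair the gap's move is 1.1 kcal/mol: beyond the 0.8 kcal/mol that covers eight cases of ten; and the order stands: the lower barrier is the (methoxycarbonyl)methyl member's in electronic energy and in free energy.

How often such an estimate holds was counted on some computed cases of the class; for further cases it may hold less often.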